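`N#CC[N:3]=[N+:2]=[N-:4].C[C:8]#[C:6]c1cccc(F)c1`

Two new bonds have to be made, N3-C8 and N4-C6, and nothing is taken on trust until each has been checked against the structures: `N#CC[N:3]=[N+:2]=[N-:4].C[C:8]#[C:6]c1cccc(F)c1>>C[c:8]1[n:3](CC#N)[n:2][n:4][c:6]1-c1cccc(F)c1`. As drawn, from left to right, this step is a 1,3-dipolar cycloaddition of an azide to an alkyne.

Read the labels with care. The azide `N#CC[N:3]=[N+:2]=[N-:4]` is a chain of three nitrogens: N3 carries the methylene with the cyano group, N2 is the central atom with the formal positive charge, and N4 is the terminal atom with the formal negative charge. The alkyne `C[C:8]#[C:6]c1cccc(F)c1` has C8 bearing the methyl group and C6 bearing the fluorinated phenyl ring. So N3 has to bond to C8, and N4 to C6. The product `C[c:8]1[c:6](-c2cccc(F)c2)[n:4][n:2][n:3]1CC#N` holds a five-membered ring of three nitrogens and two carbons. Neither partner loses an atom: every heavy atom of both reactants is found again in the product. C8-C6 is a triple bond in the alkyne and a ring bond in the product, and N2-N4 is a link of the azide chain and of the ring. The fluorine stays on its phenyl ring and the cyano group on its methylene, both outside the bonds in question.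

Distances and energies have to be pinned to a definition. What follows is electronic energy at B3LYP-D3(BJ)/def2-SVP in the gas phase, with each barrier counted from the complex of the two partners, wherever nothing else is named. Likewise, by bond order is meant the Wiberg bond order in the IAO basis.

How far apart are N3 and C8, and N4 and C6, on the climb? At 25% of the stretch of the path in which the bonds change, the electronic energy at B3LYP-D3(BJ)/def2-SVP in the gas phase is 21.8 kcal/mol above the complex of the two partners, with N3-C8 at 2.27 Å (bond order 0.21), N4-C6 at 2.25 Å (0.24). Where, then, is the transition state? 28% of the stretch of the path in which the bonds change lies before the transition state. How high does the path go there? The climb comes out as a 21.9 kcal/mol barrier above the complex of the two partners, in electronic energy at B3LYP-D3(BJ)/def2-SVP in the gas phase. Beside it stands a 25.5 kcal/mol barrier above the complex of the two partners, in electronic energy at ωB97M-V/def2-TZVP//B3LYP-D3(BJ)/def2-SVP in the gas phase. How far have the new bonds come at that saddle point, judged by bond order? The two forming bonds have made 21% of their change in bond order at the transition state, on average: by that measure (under 40% early, over 60% late) it is early; where it lies on the way, in per cent of the stretch, is another measure. The path runs in one stage.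

Look again at N3 and C8, and at N4 and C6: what do the two pairs show at the next point? At 50% of the stretch of the path in which the bonds change, the electronic energy at B3LYP-D3(BJ)/def2-SVP in the gas phase is 15.1 kcal/mol above the complex of the two partners, with N3-C8 at 2.01 Å (bond order 0.52), N4-C6 at 1.94 Å (0.59). At 50% of that stretch the path is not yet at its end: the energy there lies 81.0 kcal/mol above the minimum at the product end of the path. The calculation finds a reaction energy that comes to -65.9 kcal/mol between the minima at the two ends of the path, in electronic energy at B3LYP-D3(BJ)/def2-SVP in the gas phase.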